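The question is how high the barrier of the step `[n:1]1[n:2][c:11]([n:4][n:3][c:7]1C)-c1ccc(cc1)C(=O)NCCCCCCNC(OC)=O.[C@@H]12C[C@@H](CC1)[CH:10]=[CH:8]2>>c1c(ccc(c1)C(=O)NCCCCCCNC(OC)=O)[C@@:11]12[C@@H:8]3[C@@H]4C[C@@H](CC4)[C@@H:10]3[C@:7]([N:3]=[N:4]2)([N:1]=[N:2]1)C` is and how long C11-C8 and C7-C10 are at its transition state.

The forecaster reasoned that the electron-poor tetrazine ring of the substrate should take up the alkene of the norbornene through its ring carbons C11 and C7. The forecaster was shown the drawings, the bonds that change, the method and what was asked, and no number. It reasoned that the tetrazine should have a very low-lying empty orbital. The forecaster thought the filled orbital of the norbornene to be raised and its alkene hydrogens to be pre-bent, so that little distortion should be needed. The forecaster expected dispersion attraction between the two molecules in the gas phase to help the electronic energy of the saddle point. It expected the mild donation of the methyl group to keep the barrier from vanishing. The forecaster reasoned that the para amide on the aryl ring should help slightly through a mild withdrawing effect. The forecaster expected a low barrier.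

The forecaster pictured an early transition state with both forming bonds long. It reasoned that C11 should give up conjugation with the aryl ring as that carbon pyramidalizes. It reasoned that C7 should pyramidalize more freely with only a small methyl group to carry. The forecaster expected C7-C10 to be the shorter of the two forming bonds and C11-C8 the longer one. The forecaster expected the difference to be small since it judged the alkene almost symmetric.

The reaction is a cycloaddition of an alkene to a tetrazine, as far as the bicycle that still holds nitrogen.

Two bonds form: C11-C8 and C7-C10. In the product C8-C10 is a single bond. N4-N3 and N1-N2 are double bonds there, and C11-N4, C11-N2, N3-C7 and C7-N1 are single bonds.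

Behind both geometries and energies stands a neural network potential named OrbMol v2. The potential imitates ωB97M-V/def2-TZVPD. Energies and geometries both carry a correction from a small network taught on like steps at the potential's target DFT level. Barriers count from the separate molecules, as gas-phase electronic energy.

For the height asked about, the calculation returns a 7.7 kcal/mol barrier. The blind guess of 8.0 kcal/mol for the barrier lay 0.3 kcal/mol too high. The balance of the step is a -29.9 kcal/mol reaction energy between the isolated, relaxed molecules of both sides. The barrier comes from a single initial conformer.

Next comes the state of the bonds at the saddle point. GFN2-xTB provided charges and Wiberg bond orders. The two new bonds carry a bond order of 0.27 for C11-C8 at the transition state and a bond order of 0.29 for C7-C10. The alkene bond of the norbornene has a bond order of 1.52 for C8-C10. The ring bonds at C11 have a bond order of 1.25 for C11-N4 and a bond order of 1.21 for C11-N2. Those at C7 have a bond order of 1.25 for N3-C7 and a bond order of 1.22 for C7-N1. The two nitrogen-nitrogen bonds of the ring have a bond order of 1.51 for N4-N3 and a bond order of 1.55 for N1-N2. Charge has shifted between the two molecules: the norbornene has given up electron density at the transition state, and the substrate has taken up electron density at the transition state.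

The optimised product has C11-C8 at 1.56 Å in the path's last minimum and C7-C10 at 1.55 Å at the product end of the path.

Now the two lengths asked for. One of them is C11-C8 at 2.19 Å at the transition state. The forecast of 2.29 Å for C11-C8 turned out 0.10 Å too long. The other is C7-C10 at 2.16 Å at the saddle point. The forecast of 2.21 Å for C7-C10 proved 0.05 Å too long.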